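The reactant `C/[CH:5]=[CH:2]/[CH2:8][CH2:9]/[CH:4]=[CH:7]/C1CC1` is an open chain with two trans double bonds joined by two methylene groups. The chain of reacting atoms runs C5, C2, C8, C9, C4, C7. C5 carries a methyl group, and C7 carries a cyclopropyl ring of three carbons. C8 and C9 are the two methylene carbons in the middle, and each of them is bonded to one alkene carbon, C2 on one side and C4 on the other. In the product `C[C@H:5]([CH:2]=[CH2:8])[C@@H:7](C1CC1)[CH:4]=[CH2:9]` the chain has been cut in the middle and rejoined at its ends. C8-C9 breaks and C5-C7 forms. C5-C2 drops to a single bond, as does C4-C7. C2-C8 rises to a double bond, as does C9-C4. The methylene carbons become the ends of two vinyl groups, and C5 and C7 become neighbouring stereocentres that still bear the methyl group and the cyclopropyl ring. At the transition state the reacting atoms form a ring of six atoms in the boat shape.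

From the structures alone, the forecaster reasoned that a shift of this kind would run as a pericyclic process with both sigma bonds partial at the same moment. It therefore expected that neither bond change would run ahead of the other, and that the path would show no intermediate and no shoulder. The forecaster judged the starting diene and the product diene to be close in stability, so the transition state should sit midway along the bond changes. On the height of the barrier, the forecaster argued that the boat would cost more than the chair. The forecaster thought that the methyl group and the cyclopropyl ring would act as weak donors at the reacting ends, so it expected them to bring the barrier down slightly from that of the unsubstituted boat.

Two conventions come before the numbers. For the energies, the level is B3LYP-D3(BJ)/def2-SVP in the gas phase and the energies are given in electronic energy, unless something else is named; a barrier is counted from the minimum at the reactant end of the path. For the bonds, by bond order is meant the Wiberg bond order in the IAO basis, by charge the IAO charge.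

The path is followed from the reactant end, with attention on the two sigma bonds of the six-atom ring. In the calculation, 26% into the stretch of the path in which the bonds change, the electronic energy at B3LYP-D3(BJ)/def2-SVP in the gas phase stands at 34.8 kcal/mol above the minimum at the reactant end of the path; C5-C7 is 2.52 Å long (bond order 0.12), C8-C9 is 2.03 Å long (0.68). The next thing to look for is the top of the climb. The computed path has a barrier in electronic energy above the minimum at the reactant end of the path at B3LYP-D3(BJ)/def2-SVP in the gas phase that comes to 42.2 kcal/mol. A single-point evaluation on the same geometries gives a barrier in electronic energy above the minimum at the reactant end of the path at ωB97M-V/def2-TZVP//B3LYP-D3(BJ)/def2-SVP in the gas phase that comes to 49.7 kcal/mol. On the height: the blind forecast of 40.0 kcal/mol for the barrier in electronic energy above the minimum at the reactant end of the path at B3LYP-D3(BJ)/def2-SVP in the gas phase was 2.2 kcal/mol too low. Where does this top lie among the bond changes? The blind forecast that the transition state would be central holds: judged by how far the bond changes have come, the transition state is central.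

Beyond the top, the thing to watch is the closing contact between the two substituted carbons and the separation of the two former methylene carbons. Close to the product end, 97% into the stretch of the path in which the bonds change, the electronic energy at B3LYP-D3(BJ)/def2-SVP in the gas phase stands at 24.9 kcal/mol above the minimum at the reactant end of the path; C5-C7 is 1.74 Å long (bond order 0.86), C8-C9 is 2.77 Å long (0.02). Whether anything interrupts the course between the two ends is the next question, and the answer is that the blind forecast that the path would run in one stage holds: along the path the bonds change in one stage. As for the sequence of the two sigma bonds, the forecast that the two bonds would change together along the path does not hold: along the path C5-C7 lags behind C8-C9.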